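For the step `[N-:5]=[N+:6]=[O:2].Brc1ccc(C[C:9]#[CH:4])cc1>>Brc1ccc(C[c:9]2[o:2][n:6][n:5][cH:4]2)cc1`, how high is the barrier, how long are the two forming bonds at the transition state, and where on the path does that state sit?

On seeing the structures, the forecaster thought that the chain of N5, N6 and O2 would be reluctant to add to the triple bond between C9 and C4. As drawn, from left to right, this step is a 1,3-dipolar cycloaddition of nitrous oxide to an alkyne. Partner A is `[N-:5]=[N+:6]=[O:2]`, which bears O2, N5 and N6, and partner B is `[CH:4]#[C:9]Cc1ccc(Br)cc1`, which bears C4 and C9. In the drawing, C9 bears the methylene group that leads to the bromophenyl ring, and C4 bears a hydrogen. The bonds that must form are O2-C9 and N5-C4. Closing them gives a ring of five atoms that holds C9, O2, N6, N5 and C4.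

The forecaster reasoned that the ends of partner A would be poorly polarised toward bonding. It argued that the frontier orbitals of partner A should lie far from those of partner B. It also expected the linear conjugation of partner A to be bent at a cost in the transition state. Partner B was thought to be unactivated, since its benzylic substituent and distant bromine should neither donate nor withdraw strongly enough to pull the orbital energies together. The forecaster reasoned that all of this should push the barrier up. It expected a further cost from the translational and rotational freedom lost between the complex and the tight cyclic transition state.

The forecaster pictured N5-C4 as the shorter forming bond at the transition state and O2-C9 as clearly longer. It reasoned, probably mistakenly, that N5 should be the more nucleophilic end of partner A and that C4 should be the more electrophilic carbon of partner B; in the usual picture, nitrous oxide is more nucleophilic at its oxygen, and such an alkyne is more nucleophilic at its terminal carbon. It also reasoned that oxygen bonds should form late in additions of this sort. The forecaster expected the step to be only moderately exergonic, with the gain of the new ring offset by the distortion of partner A. The forecaster concluded that the transition state would sit midway along the path.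

Turning to the calculation, the path has a single stage. For the energies, unless something else is named, an energy here is a free energy (harmonic, 1 M) at ωB97M-V/def2-TZVP on geometries from B3LYP-D3(BJ)/def2-SVP in the gas phase and a barrier is counted from the complex of the two partners. The climb to the saddle point comes to a barrier of 35.1 kcal/mol in free energy (harmonic, 1 M) above the complex of the two partners at ωB97M-V/def2-TZVP//B3LYP-D3(BJ)/def2-SVP in the gas phase. The blind forecast of 34.0 kcal/mol for the barrier in free energy (harmonic, 1 M) above the complex of the two partners at ωB97M-V/def2-TZVP//B3LYP-D3(BJ)/def2-SVP in the gas phase turned out 1.1 kcal/mol too low, which counts as a hit. The whole step carries a -36.2 kcal/mol reaction energy in free energy (harmonic, 1 M) between the minima at the two ends of the path at ωB97M-V/def2-TZVP//B3LYP-D3(BJ)/def2-SVP in the gas phase. Between the frontier orbitals of the two partners, the gap from the HOMO of partner B to the LUMO of partner A at B3LYP-D3(BJ)/def2-SVP, 6.2 eV, is smaller than the gap from the HOMO of partner A to the LUMO of partner B at B3LYP-D3(BJ)/def2-SVP, 8.6 eV.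

The saddle point itself has a single imaginary frequency of 490i cm-1. Of the stretching of the two forming bonds in the imaginary mode, N5-C4 makes up 63%. The optimised geometry then answers the question of the lengths, one bond at a time, and the carbon-oxygen contact comes up with O2-C9 measuring 2.17 Å at the transition state. The forecast of 2.35 Å for O2-C9 turned out 0.18 Å too long. The carbon-nitrogen contact appears with N5-C4 measuring 2.02 Å. The forecast of 2.05 Å for N5-C4 turned out 0.03 Å too long, which counts as a hit. For comparison, the finished ring has O2-C9 measuring 1.33 Å at the product end of the path and N5-C4 measuring 1.37 Å.

The electronic structure comes next, and here bond orders are Wiberg bond orders in the IAO basis and charges are IAO charges, at B3LYP-D3(BJ)/def2-SVP. The two new bonds stand at an O2-C9 bond order of 0.26 at the transition state and an N5-C4 bond order of 0.39. The bonds of the chain and the triple bond appear with an O2-N6 bond order of 1.43, an N6-N5 bond order of 2.12 and a C9-C4 bond order of 2.48. O2-C9 has made 22% of its change in bond order, and N5-C4 has made 31% of its change in bond order. The calculation assigns this structure a synchronicity of 0.82 at the transition state. The two forming bonds have made 26% of their change in bond order on average at the transition state. As for where the saddle point sits on the path, the blind forecast that the transition state would be central does not hold: the transition state is early.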